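In `C1CN(CCN1c1n[c:3]([Cl:7])cc(-c2ccoc2)n1)C.C[S-:1]>>C1N(c2n[c:3](cc(-c3cocc3)n2)[S:1]C)CCN(C1)C.[Cl-:7]`, one bond has to be made, C3-S1, and one broken, C3-Cl7. The second reaction, `c1(nc(-c2ccoc2)c[c:3](n1)[Cl:7])N1CCN(C)CC1.[S-:1]c1ccccc1>>c1c(-c2c[c:3]([S:1]c3ccccc3)nc(n2)N2CCN(C)CC2)coc1.[Cl-:7]`, asks for the same two changes at the same carbon of the same substrate, `c1occc1-c1nc(N2CCN(C)CC2)n[c:3](c1)[Cl:7]`. What differs is the sulfur anion: the methanethiolate `C[S-:1]` in one member, the thiophenolate `c1ccccc1[S-:1]` in the other. S1 carries a methyl group in the one and a phenyl ring in the other, and that group is bonded directly to S1. Of the three reacting atoms, S1 is therefore the one that belongs to the change; C3 and Cl7 belong to the substrate. The furyl group and the methylpiperazine group are common to both members, and neither holds a bond that changes. Each step is an attack of an anionic nucleophile at a halogen-bearing aromatic carbon.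

Three questions are open. What does a methyl group in place of a phenyl ring on S1 do to the barrier? How long are C3-S1 and C3-Cl7 at each transition state? What reaction energy goes with each member?

For the energies that follow, energies are gas-phase electronic energy, counted from the complex of both partners. The neural network potential OrbMol v2 gave both energies and geometries. In the calculation, going from the thiophenolate member to the methanethiolate member lowers the barrier by 6.3 kcal/mol, from 13.4 kcal/mol to 7.1 kcal/mol. The barrier counts from one arrangement and conformer of the partners, and a lower one is not ruled out.

Now the two transition states. The atom that was changed is S1, and the bond it forms is C3-S1, the one to ask about here. Comparing the two optimised structures, C3-S1 at the transition state of the methanethiolate member, 2.59 Å, is longer than that bond at the transition state of the thiophenolate member, 2.23 Å. Then comes the bond on the substrate side, C3-Cl7, whose chlorine is the same atom in both members. In the same two structures, C3-Cl7 at the transition state of the methanethiolate member, 1.77 Å, is shorter than that bond at the transition state of the thiophenolate member, 1.81 Å.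

The products remain to be compared. They are `C1CN(c2nc(cc(n2)-c2ccoc2)SC)CCN1C` and `c1(nc(Sc2ccccc2)cc(n1)-c1cocc1)N1CCN(CC1)C`, each formed with chloride, `[Cl-]`. For the whole step, the calculation has it that the reaction energy between the path's two minima, the products staying together as one complex for the methanethiolate member, -34.3 kcal/mol, is lower than that for the thiophenolate member, -16.8 kcal/mol. The potential mimics ωB97M-V in def2-TZVPD. A shift fitted to DFT on like steps lowered the energy of the saddle point by three tenths of a kcal/mol.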